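`CC(C)/[CH:9]=[S+:8]/[O-:5].C/[CH:7]=[CH:6]/c1ccco1>>CC(C)[C@@H:9]1[S:8][O:5][C@@H:7](C)[C@@H:6]1c1ccco1`

`CC(C)/[CH:9]=[S+:8]/[O-:5].CC/[CH:6]=[CH:7]/C>>CC[C@H:6]1[C@@H:9](C(C)C)[S:8][O:5][C@@H:7]1C`

Read from left to right, both reactions drawn here are of one class: each is a 1,3-dipolar cycloaddition of a sulfine (a thiocarbonyl oxide) to an alkene.

The single change between the two structures is the group on C6 of the alkene: a furan ring, joined through a ring carbon next to its oxygen, in the 2-furyl member, an ethyl group in the ethyl member. That group sits directly on an atom that acquires a new bond. The rest of the drawing is common to both. The sulfine is the same molecule in each case: C9 bears an isopropyl group and one hydrogen and is double-bonded to S8, which carries the formal positive charge, while O5, singly bonded to S8, carries the formal negative charge. In each alkene, C6 and C7 are joined by a double bond, and C7 bears a methyl group. Two bonds form in both reactions, C9-C6 and O5-C7, and no bond is broken in the drawing. C9-S8 drops to a single bond, and C6-C7 drops to a single bond. Each product is a five-membered ring running C9, S8, O5, C7, C6, with sulfur and oxygen adjacent and no formal charges. The isopropyl group stays on C9, the methyl group on C7, and the varied group on C6; C6, C7 and C9 are drawn as three stereocentres.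

All barriers here are electronic energies in the gas phase; either member's barrier starts from the separated molecules; the energies at both levels rest on the geometries optimised at B3LYP-D3(BJ)/def2-SVP; no lower barrier is named where the two lie within 1.0 kcal/mol. The 2-furyl member's barrier stands at 5.4 kcal/mol and the ethyl member's at 8.1 kcal/mol at B3LYP-D3(BJ)/def2-SVP; the gap is 2.7 kcal/mol, and the lower barrier is the 2-furyl member's. At B3LYP-D3(BJ)/def2-TZVP, the 2-furyl member has a barrier of 15.0 kcal/mol and the ethyl member one of 16.7 kcal/mol; the gap is 1.7 kcal/mol, and the lower barrier is the 2-furyl member's. The 2-furyl member's barrier moves by +9.6 kcal/mol from B3LYP-D3(BJ)/def2-SVP to B3LYP-D3(BJ)/def2-TZVP, the ethyl member's by +8.6 kcal/mol: the gap (the ethyl member's barrier less the 2-furyl member's) goes from +2.7 kcal/mol to +1.7 kcal/mol and so moves by 1.0 kcal/mol. For the 436 pairs counted in this class, which 356 reactions make up, the same change of level moves a barrier by 9.1 kcal/mol in the median and a pair's gap by 0.9 kcal/mol, sizes without sign; eight of ten gaps move by 1.5 kcal/mol or less; of the 297 pairs whose gap is called at B3LYP-D3(BJ)/def2-SVP, the order at B3LYP-D3(BJ)/def2-TZVP is the same in 243, the reverse in none and too close to call in 54; this pair is one of those counted. When a further pair of the class is taken up, what the gap is at B3LYP-D3(BJ)/def2-SVP serves as the estimate at B3LYP-D3(BJ)/def2-TZVP, and eight of ten stay within 1.5 kcal/mol of that; a barrier by itself moves by 9.1 kcal/mol in the median, at least twice as far as a gap (0.9 kcal/mol); these numbers are on the change of level alone, not on how true either level is. Here the gap moves by 1.0 kcal/mol, which is within the allowance of 1.5 kcal/mol; the 2-furyl member has the lower barrier at B3LYP-D3(BJ)/def2-SVP and at B3LYP-D3(BJ)/def2-TZVP alike: the order holds.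

How often such an estimate holds was counted on some computed cases of the class; for further cases it may hold less often.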